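On seeing `C[C:2](=[CH2:4])[C:8](F)=[CH2:5].C1CC([CH:6]=[O:3])C1>>C[C:2]1=[C:8](F)[CH2:5][C@H:6](C2CCC2)[O:3][CH2:4]1` the forecaster thought that the diene would be only weakly activated. As drawn, from left to right, this step is a hetero-Diels-Alder reaction of a diene with a heterodienophile. Partner A is `[CH2:4]=[C:2](C)[C:8](=[CH2:5])F`, which bears C2, C4, C5 and C8, and partner B is `[O:3]=[CH:6]C1CCC1`, which bears O3 and C6.

Before going on, read the drawing with me. Partner A carries a methyl group on C2 and a fluorine on C8, and partner B carries a cyclobutyl group on C6. Two bonds form, C5-C6 and C4-O3, and they close a six-membered ring in the product. You can also see that C8-C2 rises to a double bond, while C5-C8, C2-C4 and C6-O3 each drop to a single bond.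

Now back to the forecaster's reasoning. The forecaster reasoned that the methyl group would be a mild donor. It thought the fluorine would slightly raise the electron density at C5. The forecaster judged the aldehyde to be a reluctant dienophile with only an alkyl substituent. So how high should the climb be? The forecaster expected a neutral thermal step of this kind to have a barrier above that of an all-carbon cycloaddition with an activated dienophile.

And the geometry? The forecaster reasoned that C6 would be the electrophilic centre of the carbonyl. It expected C5 to attack C6 preferentially. It also expected C5-C6 to be the shorter of the two forming distances and C4-O3 to stay long. It pictured both bonds as still well extended in an exothermic step and concluded that the transition state would be early.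

Now let us turn to the calculation. The level is ωB97M-V/def2-TZVP//B3LYP-D3(BJ)/def2-SVP in the gas phase, the energies are given in electronic energy and a barrier is counted from the separated molecules, unless something else is named. How high is the climb? The calculation gives a barrier of 24.1 kcal/mol above the separated molecules, in electronic energy at ωB97M-V/def2-TZVP//B3LYP-D3(BJ)/def2-SVP in the gas phase. The blind forecast of 26.0 kcal/mol for the barrier in electronic energy above the separated molecules at ωB97M-V/def2-TZVP//B3LYP-D3(BJ)/def2-SVP in the gas phase turned out 1.9 kcal/mol too high, which counts as a hit.

What does it cost to bring the partners into shape? Here the electronic distortion energy of partner A at B3LYP-D3(BJ)/def2-SVP in the gas phase, 26.6 kcal/mol, is larger than that of partner B, 14.4 kcal/mol. And what do the two distorted partners offer each other? The same structure has an electronic interaction energy of -22.6 kcal/mol between the two distorted partners at the transition state at B3LYP-D3(BJ)/def2-SVP in the gas phase. For the step as a whole, you have a reaction energy that comes to -28.8 kcal/mol between the separate, relaxed molecules of the two sides, in electronic energy at ωB97M-V/def2-TZVP//B3LYP-D3(BJ)/def2-SVP in the gas phase.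

Let us look at the saddle point itself. At the transition state the reacting atoms form a ring of six atoms, and the shape is endo. It carries a single imaginary frequency of 567i cm-1. How long are the forming bonds there? The optimised structure has a C5-C6 distance of 2.01 Å at the transition state. The forecast of 2.02 Å for C5-C6 turned out 0.01 Å too long, which counts as a hit. On the oxygen side you find a C4-O3 distance of 2.04 Å. The forecast of 2.40 Å for C4-O3 turned out 0.36 Å too long. For scale, the product has a C5-C6 distance of 1.54 Å at the product end of the path and a C4-O3 distance of 1.41 Å.

Which way does charge move between the partners? The frontier orbitals offer two routes, a gap of 5.7 eV from the HOMO of partner A to the LUMO of partner B at B3LYP-D3(BJ)/def2-SVP and a gap of 5.9 eV from the HOMO of partner B to the LUMO of partner A at B3LYP-D3(BJ)/def2-SVP. For charges and bond orders, note that charges are IAO charges and bond orders are Wiberg bond orders in the IAO basis, at B3LYP-D3(BJ)/def2-SVP. Partner A has given up 0.19 e of charge at the transition state, and partner B has taken up 0.19 e of charge at the transition state.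

How far have the bonds come? Along the path the bonds change in one stage. C5-C6 has made 50% of its change in bond order at the transition state, and C4-O3 has made 36% of its change in bond order. On average the two forming bonds stand at 43% of their change in bond order. The blind forecast that the transition state would be early does not hold: this is a central transition state.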